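On seeing `c1ccc(cc1)-n1n[n+]([c:5]([Cl:4])c1Cl)[O-].c1c[c:1](ccc1)[O-:8]>>[O-][n+]1[c:5](c(Cl)n(-c2ccccc2)n1)[O:8][c:1]1ccccc1.[Cl-:4]`, the forecaster reasoned that C5 should be the better site for O8 of the phenoxide, since C5 stood directly on the positively charged nitrogen. What happens here is an attack of an anionic nucleophile on an aromatic carbon that carries a halogen. The substrate is a five-membered ring of three nitrogens and two carbons. The positively charged nitrogen bears the oxide oxygen and is bonded to C5, which carries Cl4. The other ring carbon carries the second chlorine, and the phenyl group sits on the nitrogen next to that carbon. As drawn, C5-O8 forms and C5-Cl4 breaks.

The forecaster reasoned that addition at C5 should push electron density onto the positive nitrogen and its oxygen. It expected the second chlorine to add inductive pull, and it expected the phenyl-bearing nitrogen to give some opposing donation. The forecaster judged the ring poorly able to hold a negative charge, and it judged chloride a fairly good leaving group. The forecaster assumed that the anion and the neutral substrate would bind strongly in the gas phase, and it reasoned that this binding energy would be unavailable to offset the barrier. The forecaster judged the phenoxide to be a weak, soft oxygen nucleophile. It expected attack to demand bending of the chlorine out of the ring plane. From these points the forecaster inferred a figure for the barrier.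

For the transition state, the forecaster expected the incoming oxygen to be strongly engaged, on the thought that the forming bond would have to build up before chloride could leave. It expected the distance from C5 to O8 to lie above a normal aryl ether length. The forecaster expected the bond from C5 to Cl4 to be stretched, with chloride partly departed.

Now the calculation. The origin of the geometries and energies is a neural network potential named OrbMol v2. Barriers start from the complex of both partners, in gas-phase free energy (298 K, 1 atm, Grimme's treatment of low modes). Charges and Wiberg bond orders stem from GFN2-xTB.

Taking the step as a whole, the calculation shows a -16.9 kcal/mol reaction energy between the minima at either end, where the products stay together as one complex. On the question of height, the step has a barrier of 22.8 kcal/mol. The blind forecast of 13.0 kcal/mol for the barrier turned out 9.8 kcal/mol too low. A single conformer and arrangement of the partners was followed, and a lower one may exist.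

The bond orders are a C5-O8 bond order of 0.53 at the saddle, a C5-Cl4 bond order of 0.89 and a C1-O8 bond order of 1.15. As for the two partners, the phenoxide has given up electron density at the saddle point, and the substrate has taken up electron density at the transition state.

Now the bonds themselves. The reactant carries C5-Cl4 of length 1.68 Å at the path's start, and the saddle point has C5-Cl4 at 1.78 Å in the transition state. The guess of 2.05 Å for C5-Cl4 lay 0.27 Å too long. The product carries C5-O8 measuring 1.34 Å at the path's end, and the saddle point has C5-O8 measuring 1.73 Å at the saddle. The forecast of 1.80 Å for C5-O8 came out 0.07 Å too long. The potential approximates ωB97M-V with def2-TZVPD. A shift fitted to DFT on similar steps lowered the energy of the saddle point by three tenths of a kcal/mol.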